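`CC(C)[C:6]#[N+:2][CH2-:3].c1coc([C:8]#[N:9])n1`

Start with what stays the same in both reactions. One partner in each is `N#Cc1ncco1`, a cyano group on a five-membered ring. The other partner in each carries a chain of three atoms, C6, N2 and C3: C6 is triply bonded to N2, N2 bears a positive formal charge, and C3 is a methylene end with a negative one. Here is the isopropyl case as drawn, with labels on the reacting atoms: `CC(C)[C:6]#[N+:2][CH2-:3].c1coc([C:8]#[N:9])n1>>CC(C)[C:6]1=[N:2][CH2:3][N:9]=[C:8]1c1ncco1`. Can you read off what happens? Two bonds form, C6-C8 and C3-N9, and a new ring closes that holds C6, N2, C3, N9 and C8. The triple bond C8-N9 of the partner is a double bond in the product as drawn, and so is the triple bond C6-N2 of the chain.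

So what changes? Only the group on C6. In the second reaction a difluoromethyl group stands in place of the isopropyl group, and the molecule is `[CH2-][N+]#CC(F)F`. Notice where that group sits: directly on an atom that gains a bond, with C8 as its new neighbour.

Three questions are open, then. What does the swap do to the barrier? What does it do to each new bond at the transition state? And where does the step end?

Take the barrier. One convention for all that comes: unless something else is named, an energy here is an electronic energy at ωB97M-V/def2-TZVP on geometries from B3LYP-D3(BJ)/def2-SVP in the gas phase and a barrier is counted from the complex of the two partners. In the calculation, going from the isopropyl member to the difluoromethyl member raises the barrier in electronic energy above the complex of the two partners at ωB97M-V/def2-TZVP//B3LYP-D3(BJ)/def2-SVP in the gas phase by 3.5 kcal/mol, from 6.8 kcal/mol to 10.3 kcal/mol.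

Now put the two transition states next to each other. The changed group stands on C6. The bond to ask about next is C6-C8. How long is it in each? In the optimised structures, C6-C8 at the transition state of the isopropyl member, 2.27 Å, is longer than that bond at the transition state of the difluoromethyl member, 2.20 Å. And C3-N9, at the other end of the chain? C3-N9 at the transition state of the isopropyl member, 2.63 Å, is longer than that bond at the transition state of the difluoromethyl member, 2.57 Å.

How far has each bond come? You need a definition for that: bond orders are Wiberg bond orders in the IAO basis, at B3LYP-D3(BJ)/def2-SVP. On that measure, the two members are about the same in the share of its change in bond order that C6-C8 has made and the share of its change in bond order that C3-N9 has made, all at the transition state. And where do the saddle points stand on the path? The transition state is early in both members.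

Where does the step end, once the ring has closed? The reaction energy in electronic energy between the minima at the two ends of the path at ωB97M-V/def2-TZVP//B3LYP-D3(BJ)/def2-SVP in the gas phase for the difluoromethyl member, -63.3 kcal/mol, is higher than that for the isopropyl member, -67.2 kcal/mol.

You can set a second pair of barriers beside the first. The isopropyl member has a barrier for the isopropyl member of 5.1 kcal/mol in electronic energy above the complex of the two partners at B3LYP-D3(BJ)/def2-SVP in the gas phase. The difluoromethyl member comes to a barrier for the difluoromethyl member of 9.0 kcal/mol in electronic energy above the complex of the two partners at B3LYP-D3(BJ)/def2-SVP in the gas phase.

Does the C6-C8 distance at the transition state go along with the barrier here?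

In this pair the lower barrier in electronic energy above the complex of the two partners at ωB97M-V/def2-TZVP//B3LYP-D3(BJ)/def2-SVP in the gas phase goes with the longer C6-C8 distance at the transition state.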